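Fluorine is the one substituent on the carbon skeleton of `O=[S:3]1(=O)[CH2:5][CH:7]=[C:2](F)[CH2:1]1`, a ring of five atoms. It stands on C2, which is joined by a double bond to C7 and by a single bond to the methylene carbon C1. The sulfur S3 bears two oxygens and links C1 to the second methylene carbon, C5. The step takes `O=[S:3]=O` out of the ring: C1-S3 and C5-S3 break, leaving `[CH2:5]=[CH:7][C:2](=[CH2:1])F`. In the same step C2-C1 rises to a double bond, C5-C7 rises to a double bond, and C7-C2 drops to a single bond.

From these structures the forecaster pictured a single concerted step. It reasoned that carbon-sulfur bonds to such a sulfur would be weak, and it expected a barrier typical of the thermal loss of sulfur dioxide. The forecaster judged the influence of the fluorine small, perhaps a slight increase in the barrier. For the reaction energy, the forecaster argued that two new pi bonds and a freed sulfur dioxide would fall short of repaying two broken carbon-sulfur sigma bonds. It expected the separated products to lie above the ring in electronic energy.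

What, then, does the barrier mean here? Barriers are counted from the reactant at its lowest located minimum; unless something else is named they are given in electronic energy, in the gas phase, at ωB97M-V/def2-TZVP//B3LYP-D3(BJ)/def2-SVP. For the saddle point between `O=S1(=O)CC=C(F)C1` and its two products, the calculation finds a barrier in electronic energy above the reactant at its lowest located minimum at ωB97M-V/def2-TZVP//B3LYP-D3(BJ)/def2-SVP in the gas phase that comes to 32.9 kcal/mol. On the height of the climb, the blind forecast of 35.0 kcal/mol for the barrier in electronic energy above the reactant at its lowest located minimum at ωB97M-V/def2-TZVP//B3LYP-D3(BJ)/def2-SVP in the gas phase lies 2.1 kcal/mol over the calculated value.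

The count can also begin elsewhere. Taken from the path itself, the saddle point shows a barrier in electronic energy above the minimum at the reactant end of the path at ωB97M-V/def2-TZVP//B3LYP-D3(BJ)/def2-SVP in the gas phase that comes to 32.9 kcal/mol.

The level of theory is the next thing to vary. With the saddle point and the minima on both sides kept as optimised at B3LYP-D3(BJ)/def2-SVP, the barrier in electronic energy above the reactant at its lowest located minimum in the gas phase comes to 18.7 kcal/mol at B3LYP-D3(BJ)/def2-SVP, 24.2 kcal/mol at B3LYP-D3(BJ)/def2-TZVP, 27.2 kcal/mol at ωB97X-D/def2-SVP and 32.9 kcal/mol at ωB97M-V/def2-TZVP. Set against the geometry's own level, in electronic energy in the gas phase, the change from B3LYP-D3(BJ)/def2-SVP to B3LYP-D3(BJ)/def2-TZVP//B3LYP-D3(BJ)/def2-SVP raises the barrier, counted from the reactant at its lowest located minimum, by 5.6 kcal/mol. Likewise, in electronic energy in the gas phase, the change from B3LYP-D3(BJ)/def2-SVP to ωB97X-D/def2-SVP//B3LYP-D3(BJ)/def2-SVP raises the barrier, counted from the reactant at its lowest located minimum, by 8.5 kcal/mol.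

The other end of the step remains. For the step as a whole, the calculation reports a reaction energy in electronic energy between the separate, relaxed molecules of the two sides at ωB97M-V/def2-TZVP//B3LYP-D3(BJ)/def2-SVP in the gas phase that comes to 13.6 kcal/mol. The blind forecast of 10.0 kcal/mol for the reaction energy in electronic energy between the separate, relaxed molecules of the two sides at ωB97M-V/def2-TZVP//B3LYP-D3(BJ)/def2-SVP in the gas phase lies 3.6 kcal/mol under the calculated value.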